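How high is the barrier of the step drawn below, and how far has each bond changed at its transition state?

The reaction as drawn is `N1=C([C@@H]2C=C(C=N[C@@H]2N1c1ccccc1)[C@H](OCC)[C@H:3]([C@@H:9](O)CO)[O:1][C:2](=[O:6])C)C>>[CH:3](=[C:9](/O)CO)/[C@@H](OCC)C1=C[C@@H]2[C@@H](N(c3ccccc3)N=C2C)N=C1.C[C:2](=[O:1])[OH:6]`.

In kind, the step is a loss of acetic acid from an acetate.

Which bonds have to change? Comparing the two sides of the drawing, one bond forms and two break: O6-H9 forms, while C3-O1 and C9-H9 break. The drawing shows three further changes: C2-O6 falls to a single bond, O1-C2 turns into a double bond, and C3-C9 becomes double.

Which groups sit on the reacting atoms? C3 carries the acetate through O1, along with one hydrogen, and is bonded to the carbon that bears the ethoxy group and the ring system. C9 carries H9, a hydroxyl group and a hydroxymethyl group. O6 is the carbonyl oxygen of the acetate, and C2 is its carbonyl carbon.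

How long are the bonds that break? The calculation shows a C3-O1 distance of 1.45 Å in the path's first minimum and C9-H9 measuring 1.10 Å at the reactant end of the path. Next comes a geometry with lengths of 1.32 Å for O6-H9 and 2.06 Å for C3-O1 and 1.29 Å for C9-H9 at the saddle. The acid on the other side of the arrow has an O6-H9 distance of 0.99 Å at the product end.

How much bonding remains in each of these bonds at the transition state? For this question, the bond orders are Wiberg's, computed with GFN2-xTB. For H9, the computed structure has a C9-H9 bond order of 0.46 at the saddle point and an O6-H9 bond order of 0.36. On C3, the bond to the acetate shows a C3-O1 bond order of 0.28.

What of the bonds that change order? The acetate unit shows a C2-O6 bond order of 1.39 and an O1-C2 bond order of 1.52. The bond between the two chain carbons has a C3-C9 bond order of 1.34.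

Now the energies: counting starts at the minimum on the reactant side, in gas-phase electronic energy. Behind the coordinates and energies stands OrbMol v2, which is a neural network potential. The potential mimics ωB97M-V/def2-TZVPD. A small network trained on related steps at the potential's target DFT level corrected each electronic energy.

How high is the climb? This step has an activation barrier of 56.8 kcal/mol. One initial conformer underlies the barrier.

Where does the step finish? The calculation places it at a reaction energy that comes to 6.0 kcal/mol from start to end of the path, with the products still together as one complex. The electronic energies contain no zero-point energy, and a hydrogen moves in this step. A hydrogen bond that is not drawn joins the former H9 to a bridging oxygen at the end. Not drawn is a hydrogen bond at the start, from a hydroxyl hydrogen to O6.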